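What has to be made and broken to turn the left side of `COC(=O)[C:5](/[CH:4]=[N:3]/C(OC)OC)=[N+:2]=[N-:6]>>COC(=O)[c:5]1[cH:4][n:3](C(OC)OC)[n:6][n:2]1` into its right side?

One bond has to be made, N3-N6, which joins the imine nitrogen to the end nitrogen of the diazo group. Three further bonds are redrawn: N3-C4 and N2-C5 drop to single bonds, and C4-C5 gains double-bond character.

As drawn, from left to right, this step is a ring closure of an alpha-diazoimine to a 1,2,3-triazole.

Let us take the left side slowly. It is an open chain of five reacting atoms, running N6, N2, C5, C4, N3. N6 is the end nitrogen of the diazo group and carries a formal negative charge. N2 is its middle nitrogen and carries a formal positive charge. C5 is the diazo carbon, and it also bears the methyl ester group. C4 bears one hydrogen and is the carbon of the imine double bond. N3 is the imine nitrogen, and it bears the dimethoxymethyl group, a single carbon with two methoxy groups on it.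

The right side is a neutral five-membered ring of two carbons and three nitrogens. The new bond N3-N6 ties the two ends of the chain to each other, and the formal charges on N2 and N6 are gone. Nothing is broken outright, and every atom of the left side appears on the right.

Everything here is at B3LYP-D3(BJ)/def2-SVP in the gas phase, the geometries and harmonic frequencies too; a reaction energy here is the product side's energy less the reactant side's, taken between the reactant and the product, each at its lowest located minimum; in this class one molecule becomes another. For this step the calculation gives a reaction energy of -14.6 kcal/mol in electronic energy and of -12.8 kcal/mol with zero-point energy: its correction is +1.8 kcal/mol. The correction is a change in zero-point energy, the energy that every vibration keeps even at absolute zero: no molecule is gained or lost here, so the correction reflects stiffer or softer vibrations, not more or fewer of them. Class aside, over 14,077 computed steps in which one molecule becomes another, none larger than 26 non-hydrogen atoms, the middle one of the corrections is 0.0 kcal/mol; four in five stay between -0.9 kcal/mol and +1.8 kcal/mol; so a step of no known class is estimated by its electronic reaction energy unchanged, with 1.8 kcal/mol as the margin. For the 92 steps counted in this class alone the correction has a median of +2.1 kcal/mol and spans +1.8 kcal/mol to +2.5 kcal/mol in four cases of five; this step lies at the lower end of that range. The finer rule puts the reaction energy with zero-point energy of a further step of the class at its electronic reaction energy plus 2.1 kcal/mol, margin 0.4 kcal/mol, as far as that range reaches from the median; neither margin says how accurate a reaction energy is at this level: each measures the spread of the correction. Here the rule by the count of molecules leaves -14.6 kcal/mol as it stands, and the calculation gives -12.8 kcal/mol: a gap of 1.8 kcal/mol, inside that rule's margin of 1.8 kcal/mol. Worked with the class's median, -14.6 kcal/mol plus 2.1 kcal/mol comes to -12.5 kcal/mol, 0.3 kcal/mol from the computed -12.8 kcal/mol, inside the class's margin of 0.4 kcal/mol; of the two the class's rule lands nearer.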